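How does the cyano group get across to the other molecule in this reaction, and how high is the climb?

Let us start with the drawing: `C[C:1](C)(C)[C:3]#N.N[NH2:8]>>C[CH:1](C)C.N#[C:3][NH:8]N`. C1 carries three methyl groups and the cyano carbon C3, and it holds no hydrogen as drawn. N8 carries H8, a second hydrogen and the other nitrogen. Partner A is `N[NH2:8]`, which bears H8 and N8, and partner B is `C[C:1](C)(C)[C:3]#N`, which bears C1 and C3. Compare the two sides of the arrow and you see that the cyano group passes from C1 to N8, and H8 passes from N8 to C1. C1-C3 breaks, N8-H8 breaks, C1-H8 forms and C3-N8 forms. The reacting atoms make a ring of four atoms at the transition state.

Before any numbers, take the reasoning of a forecaster who worked from the structures. The forecaster pictured an attack of the lone pair of N8 on C3, with H8 protonating the departing C1 at the same moment. The forecaster reasoned that C1 would be poorly suited to carry anionic character. It argued that the four-membered geometry should force poor overlap for both the hydrogen shift and the nitrogen attack. The forecaster inferred its barrier from those two handicaps. The forecaster reasoned that N8 could begin bonding to C3 before C1-C3 was far along its way out, and that H8 could move onto C1 only once that carbon had started to free itself. It expected C3-N8 to be further along than C1-H8 at the transition state, and it guessed a distance for each of these two bonds.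

Now to the calculation, which locates the transition state as a saddle point with a single imaginary frequency of 1603i cm-1. The optimised structure there has C1-H8 at 1.62 Å and C3-N8 at 1.47 Å and N8-H8 at 1.18 Å and C1-C3 at 2.19 Å at the transition state. The forecast of 1.55 Å for C1-H8 was 0.07 Å too short, which counts as a hit. For the new carbon-nitrogen contact, the forecast of 1.65 Å for C3-N8 was 0.18 Å too long. For scale, the two breaking bonds start from an N8-H8 distance of 1.02 Å at the reactant end of the path and a C1-C3 distance of 1.48 Å. The two forming bonds end at a C1-H8 distance of 1.11 Å at the product end of the path and a C3-N8 distance of 1.33 Å.

Next question: how far has each bond come? Bond orders are Wiberg bond orders in the IAO basis and charges are IAO charges, at B3LYP-D3(BJ)/def2-SVP. Taking the forming bonds, C3-N8 has made 75% of its change in bond order at the transition state, and C1-H8 has made 24% of its change in bond order. The blind forecast that C3-N8 would be further along than C1-H8 at the transition state holds: at the transition state, C3-N8 is further along than C1-H8. Turning to the breaking bonds, N8-H8 has made 40% of its change in bond order at the transition state, and C1-C3 has made 69% of its change in bond order. Along the path N8-H8 lags behind C3-N8. Over the whole path, along the path the bonds change in one stage, and the transition state is central.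

Which motion carries the system across the top? Of the stretching of the four forming and breaking bonds in the imaginary mode, C1-H8 makes up 69%, and of the stretching of the four forming and breaking bonds in the imaginary mode, N8-H8 makes up 30%.

Which way does charge move between the two molecules? Partner A has given up 0.52 e of charge at the transition state, and partner B has taken up 0.52 e of charge at the transition state. The frontier orbitals point the same way: the gap from the HOMO of partner A to the LUMO of partner B at B3LYP-D3(BJ)/def2-SVP, 7.4 eV, is smaller than the gap from the HOMO of partner B to the LUMO of partner A at B3LYP-D3(BJ)/def2-SVP, 10.2 eV.

That leaves the climb itself. Barriers are counted from the separated molecules; unless something else is named they are given in electronic energy, in the gas phase, at ωB97M-V/def2-TZVP//B3LYP-D3(BJ)/def2-SVP. On that footing the calculation arrives at a barrier of 97.0 kcal/mol in electronic energy above the separated molecules at ωB97M-V/def2-TZVP//B3LYP-D3(BJ)/def2-SVP in the gas phase. The blind forecast of 55.0 kcal/mol for the barrier in electronic energy above the separated molecules at ωB97M-V/def2-TZVP//B3LYP-D3(BJ)/def2-SVP in the gas phase was 42.0 kcal/mol too low. The step closes with a reaction energy in electronic energy between the separate, relaxed molecules of the two sides at ωB97M-V/def2-TZVP//B3LYP-D3(BJ)/def2-SVP in the gas phase that comes to 7.5 kcal/mol.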